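`CO[C:3]1=[C:2](C=O)[C@H:6]2CC[C@@H:5]1[C:9]2=[O:1]>>CO[C:3]1=[CH:5]CC[CH:6]=[C:2]1C=O.[C-:9]#[O+:1]`

`CO[C:3]1=[C:2](C(F)(F)F)[C@H:6]2CC[C@@H:5]1[C:9]2=[O:1]>>CO[C:3]1=[CH:5]CC[CH:6]=[C:2]1C(F)(F)F.[C-:9]#[O+:1]`

Read from left to right, both reactions drawn here are of one class: each is a cheletropic loss of carbon monoxide from a cyclic ketone to a diene.

Same in both, the formyl member and the trifluoromethyl member: the skeleton, a bridged bicyclic ketone. C5 and C6 are the bridgeheads, and three bridges join them: C9 alone, carrying the carbonyl oxygen O1; two methylene carbons; and the double bond between C2 and C3. C3 carries a methoxy group in both members.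

Two bonds break, C6-C9 and C5-C9, and C9 departs with O1. No new bond forms between atoms that start out unbonded. In the ring that stays, C6-C2 rises to a double bond, C3-C5 rises to a double bond, and C2-C3 drops to a single bond. C9-O1 is drawn double in the ketone and triple in the departing molecule.

The one change: C2 bears a formyl group in the formyl member and a trifluoromethyl group in the trifluoromethyl member. C2 is in neither breaking bond. It sits directly next to C6, one end of C6-C9, and the double bond it ends up in runs to that same atom.

What comes out of each member: a cyclohexadiene with the methoxy group on C3 and the member's own group on C2, plus carbon monoxide.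

The zero of both barriers is the reactant at its lowest located minimum; one set of geometries, from B3LYP-D3(BJ)/def2-SVP, serves both levels; all barriers here are electronic energies in the gas phase; at 1.0 kcal/mol or less a gap counts as too close to call. At B3LYP/def2-SVP the barrier is 35.4 kcal/mol for the formyl member and 34.8 kcal/mol for the trifluoromethyl member: the two lie 0.6 kcal/mol apart, too close to call. At B3LYP-D3(BJ)/def2-SVP, the formyl member has a barrier of 35.2 kcal/mol and the trifluoromethyl member one of 34.1 kcal/mol; the trifluoromethyl member's is the lower by 1.1 kcal/mol. Going from B3LYP/def2-SVP to B3LYP-D3(BJ)/def2-SVP, the barrier of the formyl member moves by -0.2 kcal/mol, that of the trifluoromethyl member by -0.7 kcal/mol; taken as the trifluoromethyl member's barrier less the formyl member's, the gap is -0.6 kcal/mol at B3LYP/def2-SVP and -1.1 kcal/mol at B3LYP-D3(BJ)/def2-SVP, a move of 0.5 kcal/mol. Taking the counted pairs of the class together, 320 pairs of 264 reactions, the median size of a barrier's move is 1.0 kcal/mol, that of a gap's move 0.3 kcal/mol; 0.6 kcal/mol or less is the move of eight gaps in ten; of the 129 pairs whose gap is called at B3LYP/def2-SVP, the order at B3LYP-D3(BJ)/def2-SVP is the same in 110, the reverse in none and too close to call in 19; the class's count takes in this pair too. When a further pair of the class is taken up, the gap at B3LYP/def2-SVP carries over to B3LYP-D3(BJ)/def2-SVP as it is, within 0.6 kcal/mol in eight cases of ten; a barrier by itself moves by 1.0 kcal/mol in the median, at least twice as far as a gap (0.3 kcal/mol); how true either level is lies outside these numbers. This pair's own move of the gap, 0.5 kcal/mol, lies within the 0.6 kcal/mol that covers eight cases of ten; and an order that cannot be called at B3LYP/def2-SVP is called at B3LYP-D3(BJ)/def2-SVP: the lower barrier is the trifluoromethyl member's.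

How often such an estimate holds was counted on some computed cases of the class; for further cases it may hold less often.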